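Next to the reacting atoms sit a ketone and a trifluoromethyl group, as the drawing shows: `CC(=O)[CH2:9][C@H:5](C(F)(F)F)[O:4][CH:6]=[O:1]>>CC(=O)/[CH:9]=[CH:5]/C(F)(F)F.[O:4]=[CH:6][OH:1]`. C9 is a methylene carbon joined to the ketone carbonyl, and it carries H9. Its neighbour C5 carries the trifluoromethyl group and the ester oxygen O4. O4 is joined to C6, and C6 carries the carbonyl oxygen O1. The H9-C9 and C5-O4 bonds break, and the H9-O1 bond forms. C9-C5 rises to a double bond, O4-C6 rises to a double bond, and C6-O1 drops to a single bond. At the transition state the reacting atoms form a ring of six atoms.

As drawn, from left to right, this step is an ester pyrolysis (syn elimination of an acid from a carboxylic or carbonic ester).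

The forecaster reasoned that the ketone would acidify H9 and steady the negative charge developing at C9. The trifluoromethyl group was expected to work against positive charge at C5 and to raise the barrier somewhat. The forecaster judged that the ketone effect should outweigh this. The forecaster reasoned that conjugation of the new alkene with the ketone should help the product side. It thought the trifluoromethyl group on the alkene would cost a little, and it expected the products to end above the reactant in electronic energy.

The level is ωB97M-V/def2-TZVP//B3LYP-D3(BJ)/def2-SVP in the gas phase, the energies are given in electronic energy and a barrier is counted from the reactant at its lowest located minimum, unless something else is named. For this ester the calculation arrives at a 45.6 kcal/mol barrier at ωB97M-V/def2-TZVP//B3LYP-D3(BJ)/def2-SVP in the gas phase, in electronic energy, above the reactant at its lowest located minimum. The blind forecast of 40.0 kcal/mol for the barrier in electronic energy above the reactant at its lowest located minimum at ωB97M-V/def2-TZVP//B3LYP-D3(BJ)/def2-SVP in the gas phase proved 5.6 kcal/mol too low. The same saddle point has a second starting point, and from there the climb comes out as a 42.5 kcal/mol barrier at ωB97M-V/def2-TZVP//B3LYP-D3(BJ)/def2-SVP in the gas phase, in electronic energy, above the minimum at the reactant end of the path.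

Now the choice of method. One set of structures, the saddle point and the minima on both sides as optimised at B3LYP-D3(BJ)/def2-SVP, gives a barrier in electronic energy above the reactant at its lowest located minimum in the gas phase of 41.8 kcal/mol at B3LYP-D3(BJ)/def2-SVP, 41.6 kcal/mol at B3LYP-D3(BJ)/def2-TZVP, 41.8 kcal/mol at PBE0-D3(BJ)/def2-TZVP, 45.5 kcal/mol at ωB97X-D/def2-SVP and 45.6 kcal/mol at ωB97M-V/def2-TZVP. Take the shifts one by one. In electronic energy in the gas phase, the change from B3LYP-D3(BJ)/def2-SVP to B3LYP-D3(BJ)/def2-TZVP//B3LYP-D3(BJ)/def2-SVP moves the barrier, counted from the reactant at its lowest located minimum, by 0.2 kcal/mol: the two values count as about the same. Next, in electronic energy in the gas phase, the change from B3LYP-D3(BJ)/def2-SVP to PBE0-D3(BJ)/def2-TZVP//B3LYP-D3(BJ)/def2-SVP moves the barrier, counted from the reactant at its lowest located minimum, by 0.0 kcal/mol: the two values count as about the same. Last, in electronic energy in the gas phase, the change from B3LYP-D3(BJ)/def2-SVP to ωB97X-D/def2-SVP//B3LYP-D3(BJ)/def2-SVP raises the barrier, counted from the reactant at its lowest located minimum, by 3.7 kcal/mol.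

What remains is where the step leads. The path ends with a reaction energy of 11.8 kcal/mol at ωB97M-V/def2-TZVP//B3LYP-D3(BJ)/def2-SVP in the gas phase, in electronic energy, between the minima at the two ends of the path. The step also shows a reaction energy of 11.0 kcal/mol at B3LYP-D3(BJ)/def2-SVP in the gas phase, in electronic energy, between the minima at the two ends of the path. The two products come to a reaction energy of 17.8 kcal/mol at ωB97M-V/def2-TZVP//B3LYP-D3(BJ)/def2-SVP in the gas phase, in electronic energy, between the separate, relaxed molecules of the two sides. The blind forecast of 8.0 kcal/mol for the reaction energy in electronic energy between the separate, relaxed molecules of the two sides at ωB97M-V/def2-TZVP//B3LYP-D3(BJ)/def2-SVP in the gas phase proved 9.8 kcal/mol too low.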